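`COC(=O)C[C@:7]12[N:4]=[N:1][C@H:8]([N:11]=[N:10]1)[C:2](C)=[CH:9]2`

A methylene group bearing a methyl ester sits on C7 and a hydrogen on C8, while C2, next to C8, carries a methyl group and C9, next to C7, carries a hydrogen, in the reaction as drawn, `COC(=O)C[C@:7]12[N:4]=[N:1][C@H:8]([N:11]=[N:10]1)[C:2](C)=[CH:9]2>>COC(=O)C[c:7]1[n:4][n:1][cH:8][c:2](C)[cH:9]1.[N:11]#[N:10]`. As drawn, from left to right, this step is a retro-Diels-Alder loss of dinitrogen from the bicyclic adduct of an azine and an alkyne. The reactant `COC(=O)C[C@:7]12[CH:9]=[C:2](C)[C@H:8]([N:1]=[N:4]1)[N:11]=[N:10]2` is a bicycle with C7 and C8 as its bridgeheads, and three two-atom links join them: N1-N4, N10-N11 and C9-C2, each drawn double. The product side holds two molecules. One is the pyridazine `COC(=O)C[c:7]1[cH:9][c:2](C)[cH:8][n:1][n:4]1`, whose six-membered ring runs through C7, N4, N1, C8, C2 and C9. The other is dinitrogen, `[N:11]#[N:10]`, made of N10 and N11. C7-N10 and C8-N11 break, and the drawing shows no bond between atoms that are unbonded in the reactant. N10-N11, drawn double in the reactant, is a triple bond on the product side. C7-N4, C7-C9, C8-N1 and C8-C2 are drawn single in the reactant and gain double-bond character in the product ring, where N1-N4 and C9-C2 are ring bonds. Each of C7 and C8 has four bonded neighbours in the reactant and three in the product. One set of geometries, optimised at B3LYP-D3(BJ)/def2-SVP, serves both levels; by reaction energy is meant the difference between the separate, relaxed molecules of the two sides; the energies are electronic, in the gas phase. This step's reaction energy is -65.0 kcal/mol at B3LYP/def2-SVP and -59.5 kcal/mol at B3LYP-D3(BJ)/def2-SVP; the shift is +5.5 kcal/mol. Among the 54 steps counted for this class, the shift has its median at +5.2 kcal/mol; +5.0 kcal/mol to +5.4 kcal/mol holds eight of ten; this step, one of those counted, lies over that span. Given a further step of the class, the class's rule gives that step's reaction energy at B3LYP-D3(BJ)/def2-SVP as the one at B3LYP/def2-SVP plus 5.2 kcal/mol, usually to within 0.2 kcal/mol, that span's farthest reach from its median; such a margin covers the move from one level to the other and says nothing of the error left at the second. Applied to this step, the rule turns -65.0 kcal/mol into -59.8 kcal/mol (plus 5.2 kcal/mol), against -59.5 kcal/mol at B3LYP-D3(BJ)/def2-SVP; the difference, 0.3 kcal/mol, is outside the margin; without the median shift the two values lie 5.5 kcal/mol apart.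

How often such an estimate holds was counted on some computed cases of the class; for further cases it may hold less often.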